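Let us start at the board with what the drawings show. The alkene `C[C:4](C)=[CH:6]c1cccc(Cl)c1` has two different ends. C4 carries two methyl groups and no hydrogen, and C6 carries one hydrogen and the chlorophenyl ring. The small molecule `[CH:9]#[N+:3][S-:8]` has two different ends as well. C9 bears a hydrogen and is triply bound to N3, which has a formal positive charge, and S8 on the far side of N3 has a formal negative charge.

Which end meets which? There are two ways of pairing them, and we name each path by where the methyl-bearing carbon C4 ends up. On the methyl-bearing carbon at carbon path, C9-C4 forms and S8-C6 forms, as in `[CH:9]#[N+:3][S-:8].C[C:4](C)=[CH:6]c1cccc(Cl)c1>>C[C:4]1(C)[CH:9]=[N:3][S:8][C@H:6]1c1cccc(Cl)c1`. On the methyl-bearing carbon at sulfur path, the partners swap: C9-C6 forms and S8-C4 forms, as in `[CH:9]#[N+:3][S-:8].C[C:4](C)=[CH:6]c1cccc(Cl)c1>>C[C:4]1(C)[S:8][N:3]=[CH:9][C@H:6]1c1cccc(Cl)c1`. On each path two bonds form, C4-C6 drops to a single bond and C9-N3 drops to a double bond. Either product is a five-membered ring holding sulfur and nitrogen side by side, `CC1(C)C=NS[C@H]1c1cccc(Cl)c1` on one path and `CC1(C)SN=C[C@H]1c1cccc(Cl)c1` on the other.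

What would somebody guess from these drawings alone? The forecaster reasoned that a short new carbon-carbon bond from C9 would make C9 the end most sensitive to the groups on the carbon it attacks. The forecaster reasoned that a long bond to polarizable sulfur would tolerate the two methyl groups on C4. The forecaster expected that C9 would prefer C6 with its one hydrogen. The forecaster thought that the two methyl groups would bias the larger frontier coefficient toward C6. It reasoned that this would also favour bonding of C9 there. The forecaster reasoned that the ring would pull some coefficient back toward C4. It judged that the meta chlorine would keep that pull too small to override the methyl groups. The forecaster thought that both arguments would point the same way, with sulfur going to C4 and carbon going to C6. The forecaster expected that the methyl-bearing carbon at sulfur path would have the lower barrier. The forecaster guessed a size for the gap as well.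

We fix the convention for the energies first: barriers are counted from the separated molecules; unless something else is named they are given in electronic energy, in the gas phase, at ωB97M-V/def2-TZVP//B3LYP-D3(BJ)/def2-SVP. The blind forecast that the methyl-bearing carbon at sulfur path would have the lower barrier holds: the barrier in electronic energy above the separated molecules at ωB97M-V/def2-TZVP//B3LYP-D3(BJ)/def2-SVP in the gas phase on the methyl-bearing carbon at sulfur path, 10.1 kcal/mol, is lower than that on the methyl-bearing carbon at carbon path, 11.9 kcal/mol. Now the size of the gap. The blind forecast of 2.5 kcal/mol for the gap by which the methyl-bearing carbon at sulfur path would lie below the other, both barriers taken in electronic energy above the separated molecules at ωB97M-V/def2-TZVP//B3LYP-D3(BJ)/def2-SVP in the gas phase, came out 0.7 kcal/mol too large, which counts as a hit. Written as a plain difference, the barrier in electronic energy above the separated molecules at ωB97M-V/def2-TZVP//B3LYP-D3(BJ)/def2-SVP in the gas phase of the methyl-bearing carbon at sulfur path lies 1.8 kcal/mol below that of the methyl-bearing carbon at carbon path. The methyl-bearing carbon at sulfur path is favoured over the methyl-bearing carbon at carbon path, of the paths computed.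

What do the two saddle points look like? We need one convention here too: the charges are IAO charges and the bond orders are of Wiberg's kind, in the IAO basis, at B3LYP-D3(BJ)/def2-SVP. The transition state is early in both paths.

Take the methyl-bearing carbon at carbon path. There C9-C4 stands at 30% of its change in bond order at the transition state of the methyl-bearing carbon at carbon path, and S8-C6 stands at 21% of its change in bond order. Now the methyl-bearing carbon at sulfur path, with its own two new bonds. Here C9-C6 stands at 30% of its change in bond order at the transition state of the methyl-bearing carbon at sulfur path, and S8-C4 stands at 24% of its change in bond order.

Next we set the charges of the two saddle points beside each other, starting with the sulfur end of the small molecule. For that atom, the charge on S8 at the transition state of the methyl-bearing carbon at carbon path, 0.01 e, is more positive than that at the transition state of the methyl-bearing carbon at sulfur path, -0.03 e. At the other end, the calculation has C9 with a charge of -0.06 e at the transition state of the methyl-bearing carbon at carbon path and C9 with a charge of -0.04 e at the transition state of the methyl-bearing carbon at sulfur path. We turn to the two alkene carbons on the methyl-bearing carbon at carbon path, where we write down C4 with a charge of 0.02 e at the transition state of the methyl-bearing carbon at carbon path and C6 with a charge of -0.13 e. On the methyl-bearing carbon at sulfur path, the same two atoms appear as C4 with a charge of 0.07 e at the transition state of the methyl-bearing carbon at sulfur path and C6 with a charge of -0.18 e.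

Past the saddle points lie the two rings. The reaction energy in electronic energy between the separate, relaxed molecules of the two sides at ωB97M-V/def2-TZVP//B3LYP-D3(BJ)/def2-SVP in the gas phase on the methyl-bearing carbon at carbon path, -51.2 kcal/mol, and that on the methyl-bearing carbon at sulfur path, -51.6 kcal/mol, are about the same. One more comparison goes on the board, for the level used to find the geometries. The barrier in electronic energy above the separated molecules at B3LYP-D3(BJ)/def2-SVP in the gas phase on the methyl-bearing carbon at carbon path, 6.1 kcal/mol, and that on the methyl-bearing carbon at sulfur path, 5.2 kcal/mol, are about the same.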